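`COC(=O)[C:1]1(C(=O)OC)[CH2:3][N:2]1c1c(F)c(F)c(F)c(F)c1F`

The bonds to be made and broken lie among C1, N2 and C3 of this reaction: `COC(=O)[C:1]1(C(=O)OC)[CH2:3][N:2]1c1c(F)c(F)c(F)c(F)c1F>>COC(=O)[C-:1](C(=O)OC)[N+:2](c1c(F)c(F)c(F)c(F)c1F)=[CH2:3]`. As drawn, from left to right, this step is a ring opening of an aziridine to an azomethine ylide.

What is the reactant? It is a three-membered ring of C1, N2 and C3. C1 is a ring carbon that carries no hydrogen. Its four neighbours are N2, C3 and the carbonyl carbons of two methyl ester groups. C3 is the methylene carbon of the ring, bound to C1, to N2 and to two hydrogens. N2 is the ring nitrogen. Outside the ring it bears a pentafluorophenyl group, a benzene ring with a fluorine on each of its five remaining carbons.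

Which bond is lost? The ring bond between the two carbons, C1-C3, breaks. This is the one bond that breaks in the step. N2 stays bonded to both of its ring neighbours.

Which bond is made? No new pair of atoms is joined in this step. N2-C3, a single bond in the reactant, rises to a double bond.

What is new in the product? The ring is gone, and the three reacting atoms now form an open chain with N2 in the middle. N2 bears a formal positive charge and holds the pentafluorophenyl group. C3 is a methylene end, double-bonded to N2. C1 bears a formal negative charge and has three neighbours: N2 and the two ester carbonyl carbons. The two formal charges cancel, and the molecule is neutral on both sides of the arrow.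

On geometries from B3LYP-D3(BJ)/def2-SVP throughout: electronic energies in the gas phase, with barriers from the reactant at its lowest located minimum. This step's barrier is 33.2 kcal/mol at B3LYP-D3(BJ)/def2-SVP and 33.6 kcal/mol at B3LYP-D3(BJ)/def2-TZVP: it moves by +0.4 kcal/mol. Over 57 steps of the class, computed alike, that change has a median of +0.6 kcal/mol; its middle eight tenths run from 0.0 kcal/mol to +0.6 kcal/mol: this step lies inside that span. A next step of this class computed alike: its barrier at B3LYP-D3(BJ)/def2-SVP plus the class's median, give or take 0.6 kcal/mol, is what to expect at B3LYP-D3(BJ)/def2-TZVP: it held in eight of ten or more of these steps. For this step too the sum came within the allowance: 33.8 kcal/mol, 0.2 kcal/mol from its barrier at B3LYP-D3(BJ)/def2-TZVP. B3LYP-D3(BJ)/def2-TZVP puts this step's barrier too low: on the same geometries ωB97M-V/def2-TZVP gives 40.7 kcal/mol.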